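A: `c1cc(c2c(cccc2)c1)[O:5][C@H]([C:3](=[O:1])[NH:7][c:2]1[cH:6]cc(Cl)cc1)C(C)C` Start at the isopropyl end. Its methine carbon joins the alpha carbon, which carries the naphthyloxy group through O5 and leads on to the carbonyl carbon C3 with O1.

B: Past C3 sits N7, bearing H7 and a chlorophenyl ring through C2, with C6 beside C2 and the chlorine across the ring from C2. The moving part is C3-N7.

A: What happens here is a turn around the carbon-nitrogen bond in an N-aryl amide.

B: Every figure below has a single origin. The origin of both energies and geometries is OrbMol v2 (a neural network potential).

A: The forecast came first; it saw the drawing, the type of step and a note on the start, and no number.

B: The forecaster placed H7 on the oxygen side at the start and judged that this left the aryl ring on the crowded side, facing the branched alpha carbon. It reasoned that the motion carried the ring beside O1, where it could stay almost coplanar while the hydrogen on C6 touched O1 weakly. It saw H7 turn toward the ether oxygen O5 in the end form, and with the relief of strain from the isopropyl and naphthyloxy groups it called the step clearly downhill. At the saddle it pictured the nitrogen lone pair leaving conjugation with the carbonyl and N7 pyramidalizing, while the aryl ring accepted part of that pair and the chlorine helped a little. It judged amide resonance already weakened in an anilide, which put the barrier from the favoured form below that of an alkyl amide, and it took a further portion off for starting from the higher form. It expected C3-N7 to stretch toward a single bond between a carbonyl carbon and a pyramidal nitrogen.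

A: Now the calculation. In the starting form H7 stands on the side of O1, and in the final form C2 does. The dihedral angle O1-C3-N7-H7 is about -5° in the starting form, 103° at the top of the barrier and about 180° in the final form. The torsion angle O1-C3-N7-C2 reads -121° at the top of the barrier, against about 180° in the starting form and about -5° in the final form.

B: And the axis? C3-N7 runs from 1.36 Å through 1.44 Å at the top of the barrier to 1.36 Å. For the axis at the transition state the guess, 1.44 Å, equals what was computed.

A: What of the nitrogen? In the starting form the total of the bond angles around N7 is 360°, at the top of the barrier about 345°, in the final form 360°. At the top of the barrier both groups on N7 lean away from O1, one on each face of the carbonyl plane.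

B: And the carbonyl? C3-O1 is 1.22 Å in the starting form, 1.20 Å at the top of the barrier and 1.22 Å in the final form.

A: What does the aryl ring do? A turn about N7-C2 comes with the motion. At the top of the barrier the departure from flat about N7-C2 comes to about 45°; it is about 75° in the starting form and about 15° in the final form.

B: And H7 with the ether oxygen? H7···O5 is 3.9 Å in the starting form, 3.0 Å at the top of the barrier and 2.1 Å in the final form.

A: Energies next. Barriers start from the starting form, in gas-phase electronic energy, where nothing else is named.

B: The computation yields a barrier of 14.3 kcal/mol in electronic energy, alongside a barrier of 13.4 kcal/mol in free energy (298 K, one atmosphere, low modes treated after Grimme). The path was followed from one initial conformer.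

A: And the forecast's figure for that climb? The guess for the barrier in electronic energy, 12.0 kcal/mol, ended up 2.3 kcal/mol too low.

B: A word on the method. OrbMol v2 was trained to match ωB97M-V/def2-TZVPD.

A: Where does the step end? The second minimum sits 3.4 kcal/mol below the first in electronic energy. In free energy at 298 K, the end minus the start is -4.1 kcal/mol. The profile also holds 17.7 kcal/mol in electronic energy for the reverse step.

B: And the forecast for that end? The guess for end minus start in electronic energy, -5.5 kcal/mol, ended up 2.1 kcal/mol too low.

A: Any other route for the turn? Only one of the two paths over the top was calculated.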